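`C[C:7]#[N+:1][N-:10]/[C:8](C)=[C:2](/CC#N)[CH3:9]`

A: When H9 crosses from C9 to C7, how high is the climb, and what does the chain between them do meanwhile?

B: Draw it, please. `C[C:7]#[N+:1][N-:10]/[C:8](C)=[C:2](/CC#N)[CH3:9]>>C/[CH:7]=[N:1]/[N:10]=[C:8](/C)[C:2](CC#N)=[CH2:9]`

A: As drawn, from left to right, this step is a [1,6] shift of hydrogen from a methyl group, cis to the dipole on the far carbon of the vinyl group, to the nitrile carbon of an N-vinyl nitrile imine, giving an azine. This shift is one of two rival steps of this nitrile imine, and this calculation does not show it to beat the other, ring closure to a 4H-pyrazole.

B: Read the drawing for me. Which bonds change?

A: H9-C7 forms and H9-C9 breaks. C9-C2 rises to a double bond, C8-N10 rises to a double bond, and C2-C8 drops to a single bond. N1-C7 is drawn triple on the left and double on the right.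

B: And what sits on the reacting atoms?

A: C7 carries a methyl group. C9 is itself a methyl group on C2, and C2 also bears a methylene group with the cyano group on it. C8 carries another methyl group.

B: So one hydrogen has to span the chain C9, C2, C8, N10, N1, C7. Does it make that trip as a bare proton?

A: Bond orders are Wiberg bond orders in the IAO basis and charges are IAO charges, at B3LYP-D3(BJ)/def2-SVP. The path opens with H9 with a charge of 0.13 e at the reactant end of the path, and the saddle point has H9 with a charge of 0.12 e at the transition state.

B: What does the transfer look like at that point?

A: The saddle point shows a single imaginary frequency of 1214i cm-1, and the optimised structure has H9-C7 at 1.38 Å and H9-C9 at 1.34 Å at the transition state.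

B: How far has each of those two bonds come?

A: H9-C7 has covered 46% of the way to its product bond order, and H9-C9 has covered 48% of the way to its product bond order. H9-C9 and H9-C7 are about equally far along at the transition state, and the transition state is central.

B: In the imaginary mode, does one of the two do the stretching?

A: Of the stretching of the two forming and breaking bonds in the imaginary mode, H9-C7 makes up 50%.

B: And the chain between the two carbons?

A: The same structure carries a C9-C2 bond order of 1.29 at the transition state, a C8-N10 bond order of 1.31 and a C2-C8 bond order of 1.44. Along the whole route, the path has a single stage.

B: Now the climb. How high is it?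

A: Unless the sentence names something else, read every energy as electronic energy at ωB97M-V/def2-TZVP on geometries from B3LYP-D3(BJ)/def2-SVP in the gas phase and every barrier as measured from the reactant at its lowest located minimum. The calculation gives a 24.5 kcal/mol barrier above the reactant at its lowest located minimum, in electronic energy at ωB97M-V/def2-TZVP//B3LYP-D3(BJ)/def2-SVP in the gas phase.

B: Does a continuum around the molecule change that?

A: Going from the gas phase to the SMD (solvation model based on density) continuum model of acetonitrile at B3LYP-D3(BJ)/def2-SVP, in electronic energy, raises the barrier, counted from the reactant at its lowest located minimum, by 1.1 kcal/mol.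

B: And where does the step end?

A: The step closes with a reaction energy of -27.5 kcal/mol between the reactant and the product, each at its lowest located minimum, in electronic energy at ωB97M-V/def2-TZVP//B3LYP-D3(BJ)/def2-SVP in the gas phase.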